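Start with the ring in which the bonds change: at the saddle point of `COC[C@H:9](C)[CH2:5][O:3][C:6](C)=[O:1]>>COC[C:9](C)=[CH2:5].C[C:6](=[O:3])[OH:1]` the reacting atoms form a ring of six, H9, C9, C5, O3, C6 and O1. Walk round it on the drawn reactant, `COC[C@H:9](C)[CH2:5][O:3][C:6](C)=[O:1]`. H9 is the hydrogen on the branched carbon C9, which also carries a methyl group and the arm ending in the methoxy group. Next to C9 stands the methylene carbon C5, bonded to the ester oxygen O3. O3 is bonded to the carbonyl carbon C6, and O1 is the carbonyl oxygen on C6. One bond forms and two break: H9-O1 forms, while H9-C9 and C5-O3 break. C9-C5 rises to a double bond, O3-C6 rises to a double bond, and C6-O1 drops to a single bond. The products are the alkene `[CH2:5]=[C:9](C)COC` and the acid `C[C:6](=[O:3])[OH:1]`, with the former H9 on O1 and O3 as the acid's carbonyl oxygen.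

The step drawn here, read from left to right, is an ester pyrolysis (syn elimination of an acid from a carboxylic or carbonic ester).

The saddle point and the minima on both sides were optimised at B3LYP-D3(BJ)/def2-SVP in gas phase; every other level in these notes is a single point on those geometries. Open questions for later me: how high is the saddle point above the reactant at that level, what lies between the two sides, and how far do these numbers shift when the level changes and the geometries stay?

Unless something else is named, an energy here is an electronic energy at B3LYP-D3(BJ)/def2-SVP in the gas phase, and a barrier is counted from the reactant at its lowest located minimum. Begin at the geometry's own level. The climb to the saddle point comes out as a barrier of 50.0 kcal/mol in electronic energy above the reactant at its lowest located minimum at B3LYP-D3(BJ)/def2-SVP in the gas phase. The products on the right of the drawing come with a 19.9 kcal/mol reaction energy in electronic energy between the separate, relaxed molecules of the two sides at B3LYP-D3(BJ)/def2-SVP in the gas phase.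

Now the single points, one after the other. What does the saddle point come to at the first of them? The calculation yields a barrier of 51.4 kcal/mol in electronic energy above the reactant at its lowest located minimum at B3LYP/6-31G(d)//B3LYP-D3(BJ)/def2-SVP in the gas phase. In electronic energy in the gas phase, the change from B3LYP-D3(BJ)/def2-SVP to B3LYP/6-31G(d)//B3LYP-D3(BJ)/def2-SVP raises the barrier, counted from the reactant at its lowest located minimum, by 1.4 kcal/mol. For the two sides of the step, the products come with a 16.9 kcal/mol reaction energy in electronic energy between the separate, relaxed molecules of the two sides at B3LYP/6-31G(d)//B3LYP-D3(BJ)/def2-SVP in the gas phase.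

One single point remains, same routine, saddle point and minima untouched. What stands there for the climb? This single point gives a barrier of 51.7 kcal/mol in electronic energy above the reactant at its lowest located minimum at B3LYP-D3(BJ)/6-31G(d)//B3LYP-D3(BJ)/def2-SVP in the gas phase. In electronic energy in the gas phase, the change from B3LYP-D3(BJ)/def2-SVP to B3LYP-D3(BJ)/6-31G(d)//B3LYP-D3(BJ)/def2-SVP raises the barrier, counted from the reactant at its lowest located minimum, by 1.7 kcal/mol. The products close the list with a 22.3 kcal/mol reaction energy in electronic energy between the separate, relaxed molecules of the two sides at B3LYP-D3(BJ)/6-31G(d)//B3LYP-D3(BJ)/def2-SVP in the gas phase.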